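What barrier, what lengths for the two forming bonds and what kind of transition state belong to the step `COC(=O)[N:4]=[N+:5]=[N-:3].C/[CH:7]=[CH:6]/C1OCCO1>>COC(=O)[N:4]1[N:5]=[N:3][C@H:6](C2OCCO2)[C@H:7]1C`?

On seeing these structures, the forecaster reasoned that the ester group on N4 would make the azide an electron-poor dipole. As drawn, from left to right, this step is a 1,3-dipolar cycloaddition of an azide to an alkene. Partner A is `COC(=O)[N:4]=[N+:5]=[N-:3]`, which bears N3, N4 and N5, and partner B is `C/[CH:7]=[CH:6]/C1OCCO1`, which bears C6 and C7. Two bonds form, N3-C6 and N4-C7, and they close a five-membered ring in the product. That ring holds N3, N4, N5, C6 and C7, with N5 linking N3 to N4 as it does in the azide chain. As drawn, N4-N5 drops to a single bond and C7-C6 drops to a single bond. The ester group stays on N4, the methyl group stays on C7 and the dioxolane ring stays on C6.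

The forecaster expected the filled pi orbital of the alkene to feed the empty orbital of the azide. It reasoned that the methyl group on C7 would raise the electron density and the orbital coefficient at C6. The forecaster assumed that the dioxolane ring on C6 would do little to the pi system. The forecaster judged that N3 should carry the larger share of the accepting character of the azide. The forecaster concluded that N3-C6 would be the shorter contact at the transition state and that N4-C7 would be the longer one. Bending the azide and pyramidalizing the alkene should each cost energy. The forecaster argued that the ester group would ease the climb and that the alkene would be only weakly nucleophilic. From these influences it inferred a value for the barrier. The forecaster pictured both new bonds as still long at the saddle point and the ring as only partly formed, and it concluded that the transition state would be central.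

The geometry of the saddle point comes first. The optimised structure has N3-C6 measuring 2.17 Å at the transition state. The forecast of 2.12 Å for N3-C6 came out 0.05 Å too short, which counts as a hit. The other new bond shows N4-C7 measuring 2.20 Å. The forecast of 2.30 Å for N4-C7 came out 0.10 Å too long, which counts as a hit. For comparison, the finished ring has N4-C7 measuring 1.47 Å at the product end of the path and N3-C6 measuring 1.48 Å.

How far have these bonds come at the saddle point? The bond orders are of Wiberg's kind, in the IAO basis and the charges are IAO charges, at B3LYP-D3(BJ)/def2-SVP. The two new contacts carry an N4-C7 bond order of 0.27 at the transition state and an N3-C6 bond order of 0.33. The azide chain and the alkene unit carry an N4-N5 bond order of 1.36, a C7-C6 bond order of 1.54 and an N5-N3 bond order of 2.15. N4-C7 has made 29% of its change in bond order, and N3-C6 has made 34% of its change in bond order. On average the two forming bonds stand at 31% of their change in bond order. Along the path the bonds change in one stage. The blind forecast that the transition state would be central does not hold: the transition state is early.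

The energetics are the remaining question. The level is PBE0-D3(BJ)/def2-TZVP//B3LYP-D3(BJ)/def2-SVP in the gas phase, the energies are given in electronic energy and a barrier is counted from the separated molecules, unless something else is named. For the step as a whole the calculation gives a -34.7 kcal/mol reaction energy at PBE0-D3(BJ)/def2-TZVP//B3LYP-D3(BJ)/def2-SVP in the gas phase, in electronic energy, between the separate, relaxed molecules of the two sides. The cost of reaching the saddle point can be split by partner. The electronic distortion energy of partner A at B3LYP-D3(BJ)/def2-SVP in the gas phase, 22.9 kcal/mol, is larger than that of partner B, 7.3 kcal/mol. Against these costs stands an electronic interaction energy of -17.9 kcal/mol between the two distorted partners at the transition state at B3LYP-D3(BJ)/def2-SVP in the gas phase.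

What does a surrounding medium do to the climb? Going from the gas phase to the SMD (solvation model based on density) continuum model of acetonitrile at B3LYP-D3(BJ)/def2-SVP, in electronic energy, moves the barrier, counted from the separated molecules, by 0.3 kcal/mol: the two values count as about the same. Going from the gas phase to the SMD (solvation model based on density) continuum model of toluene at B3LYP-D3(BJ)/def2-SVP, in electronic energy, moves the barrier, counted from the separated molecules, by 0.6 kcal/mol: the two values count as about the same.

The height of the climb across methods comes last. Level after level on the same structures (the saddle point and the minima on both sides, from B3LYP-D3(BJ)/def2-SVP), the barrier in electronic energy above the separated molecules in the gas phase reads 12.2 kcal/mol at B3LYP-D3(BJ)/def2-SVP, 16.5 kcal/mol at B3LYP-D3(BJ)/def2-TZVP, 17.4 kcal/mol at M06-2X/6-31G(d), 17.2 kcal/mol at ωB97X-D/def2-SVP and 16.6 kcal/mol at PBE0-D3(BJ)/def2-TZVP. The blind forecast of 18.0 kcal/mol for the barrier in electronic energy above the separated molecules at PBE0-D3(BJ)/def2-TZVP//B3LYP-D3(BJ)/def2-SVP in the gas phase came out 1.4 kcal/mol too high, which counts as a hit.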